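Four bonds to account for in `CC[S@@:8](=O)COC.FC(F)(F)[C:4](=[O:1])[O:6][OH:5]>>CC[S:8](=O)(COC)=[O:5].FC(F)(F)[C:4]([OH:1])=[O:6]`: S8-O5 and H5-O1 form, O5-H5 and O5-O6 break.

As drawn, from left to right, this step is an oxidation of a sulfoxide to a sulfone by a peracid. The barrier is computed for the neutral sulfoxide and the neutral peracid in the gas phase, so it gives no rate, and this step alone does not show how a sulfoxide compares with its sulfide.

I read the left side atom by atom. In `CC[S@@:8](=O)COC`, S8 carries an ethyl group, a methoxymethyl group and one oxygen. In `[O:1]=[C:4]([O:6][OH:5])C(F)(F)F`, C4 carries the trifluoromethyl group, a double bond to O1 and a single bond to O6. O6 is bonded to O5, and O5 carries H5. That settles the starting point.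

Now the right side. In `CC[S:8](=O)(=[O:5])COC`, S8 carries two oxygens, and O5 is one of them. O5 has left O6 and has lost H5. In `[O:6]=[C:4]([OH:1])C(F)(F)F`, the former H5 sits on O1 and O6 stands alone on C4. C4-O1 drops to a single bond. O6-C4 rises to a double bond. I have the bookkeeping: O5 moves to S8, H5 moves to O1, and C4 keeps its two oxygens.

I now follow the path. What follows is electronic energy at B3LYP-D3(BJ)/def2-SVP in the gas phase, with each barrier counted from the complex of the two partners, wherever nothing else is named. The bond orders are of Wiberg's kind, in the IAO basis.

I start with S8-O5 and O5-O6 on the computed path: 1% of the way along the stretch of the path in which the bonds change, the electronic energy at B3LYP-D3(BJ)/def2-SVP in the gas phase lies 4.4 kcal/mol above the complex of the two partners; S8-O5 measures 2.47 Å (bond order 0.10), H5-O1 measures 1.89 Å (0.06), O5-H5 measures 0.99 Å (0.77), O5-O6 measures 1.51 Å (0.84).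

How high is the barrier to S8-O5? In the calculation the climb comes out as a 6.0 kcal/mol barrier in electronic energy above the complex of the two partners at B3LYP-D3(BJ)/def2-SVP in the gas phase. Beside it stands a 14.2 kcal/mol barrier in electronic energy above the complex of the two partners at ωB97M-V/def2-TZVP//B3LYP-D3(BJ)/def2-SVP in the gas phase.

Where does the transition state lie for S8-O5 and O5-O6? The transition state lies at 17% of the stretch of the path in which the bonds change.

How far have S8-O5, H5-O1, O5-H5 and O5-O6 come there? Judged by how far the bond changes have come at the transition state, 15% on average (under 40% early, over 60% late), the transition state is early; the per cent of the stretch says where it lies on the way, which is another measure.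

How does O5-O6 stand against S8-O5 at that point? O5-O6 is further along than S8-O5 at the transition state.

And against O5-H5? O5-O6 is further along than O5-H5 at the transition state.

Do S8-O5, O5-O6, O5-H5 and H5-O1 change together or one after the other? Along the path S8-O5 lags behind O5-O6.

And O5-O6 against H5-O1? Along the path O5-O6 changes before H5-O1.

And S8-O5 against O5-H5? Along the path O5-H5 lags behind S8-O5.

How do O5-H5 and H5-O1 run against each other? Along the path O5-H5 and H5-O1 change together.

Where do O5-O6, S8-O5, O5-H5 and H5-O1 each reach the middle of their change? O5-O6 reaches half of its change at 27% of the stretch of the path in which the bonds change, and S8-O5 reaches half of its change at 48% of that stretch. O5-H5 reaches half of its change at 92% of that stretch, and H5-O1 reaches half of its change at 92% of that stretch.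

The path runs in one stage.

Now I turn to O5-H5 and H5-O1 on the same path: 100% of the way along the stretch of the path in which the bonds change, the electronic energy at B3LYP-D3(BJ)/def2-SVP in the gas phase lies 47.9 kcal/mol below the complex of the two partners; S8-O5 measures 1.54 Å (bond order 1.03), H5-O1 measures 1.16 Å (0.62), O5-H5 measures 1.55 Å (0.21), O5-O6 measures 2.51 Å (0.01).

Still, the point at 100% of that stretch is not the path's end: its energy stands 23.0 kcal/mol above the minimum at the product end of the path. The whole step has a reaction energy that comes to -70.9 kcal/mol in electronic energy between the minima at the two ends of the path at B3LYP-D3(BJ)/def2-SVP in the gas phase. Oxidised sulfur needs a larger basis than def2-SVP. On the same geometries the more reliable ωB97M-V/def2-TZVP gives this step a reaction energy of -83.9 kcal/mol.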